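`Clc1ccc(/[CH:1]=[S+:5]/[O-:2])cc1.c1cc([C:3]#[CH:9])co1>>Clc1ccc([C@@H:1]2[S:5][O:2][C:3](c3ccoc3)=[CH:9]2)cc1`

`Clc1ccc(/[CH:1]=[S+:5]/[O-:2])cc1.FC(F)(F)[C:3]#[CH:9]>>FC(F)(F)[C:3]1=[CH:9][C@H:1](c2ccc(Cl)cc2)[S:5][O:2]1`

The pair shown is made of two reactions of a single class: from left to right as drawn, a 1,3-dipolar cycloaddition of a sulfine (a thiocarbonyl oxide) to an alkyne each time.

Both the 3-furyl member and the trifluoromethyl member have the same sulfine on the left-hand side: C1 carries a hydrogen and a para-chlorophenyl group and is double-bonded to S5, which bears the formal positive charge and is joined to O2, which bears the formal negative charge. Its partner on that side is a terminal alkyne, with C9 carrying a hydrogen and joined by a triple bond to C3. On the right-hand side of each reaction stands one neutral molecule with a five-membered ring, running C1, S5, O2, C3, C9 and back to C1. Two bonds are new there: C1-C9 and O2-C3. No bond is gone as drawn. C1-S5, double on the left-hand side, is single on the right-hand side, and C9-C3, triple on the left-hand side, is double on the right-hand side. The formal charges on S5 and O2 are gone, and C1 is a stereocentre, drawn as one configuration. The one group that is changed stands on C3: in the 3-furyl member it is a furan ring joined through its three-position carbon, and in the trifluoromethyl member it is a carbon bearing three fluorines. On the left-hand side this group sits on an alkyne carbon, an atom whose bonds change. On the right-hand side it sits on that same atom, a ring carbon bonded to O2 and double-bonded to C9.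

The four reaction energies are electronic energies, computed at B3LYP-D3(BJ)/def2-SVP; reaction energies are ranked with their signs, the more negative being the lower, and not ranked at 1.0 kcal/mol or less apart; the structures of reactants and products were optimised once, in the gas phase, and both media use them; right-hand side less left-hand side, taken between the separate, relaxed molecules of the two sides: that is either member's reaction energy. For the reaction energy in the gas phase the calculation returns -62.8 kcal/mol for the 3-furyl member and -65.6 kcal/mol for the trifluoromethyl member: the trifluoromethyl member is lower in reaction energy by 2.8 kcal/mol. The reaction energies in a conductor-like polarizable continuum model of toluene are -60.4 kcal/mol (the 3-furyl member) and -63.4 kcal/mol (the trifluoromethyl member); the difference comes to 3.0 kcal/mol, and the lower value belongs to the trifluoromethyl member. The difference, the trifluoromethyl member's reaction energy less the 3-furyl member's, is what a formal exchange would cost or give: the trifluoromethyl member's reaction forwards together with the 3-furyl member's backwards. Putting the conductor-like model of toluene in place of the gas phase shifts the 3-furyl member's reaction energy by +2.4 kcal/mol and the trifluoromethyl member's by +2.2 kcal/mol: the difference goes from -2.8 kcal/mol to -3.0 kcal/mol, a change of 0.2 kcal/mol. From 461 reactions of this class 566 pairs were formed and counted: this change of medium shifts a reaction energy by 2.5 kcal/mol and the difference within a pair by 0.3 kcal/mol, median sizes; in eight pairs out of ten the difference changes by at most 0.5 kcal/mol; 435 pairs can be ranked in the gas phase, and in the conductor-like model of toluene the ranking is unchanged in 422, reversed in none and lost, as too close, in 13; this pair was itself counted. On a further pair from this class, no correction is applied: the difference in the gas phase is taken over in the conductor-like model of toluene, and eight times out of ten that misses by 0.5 kcal/mol or less; of the 435 ranked pairs the ranking survives in 422; for a single reaction energy the median shift is 2.5 kcal/mol, two times the difference's 0.3 kcal/mol or more; whether the continuum model is right in itself, these counts do not say. Carried over unchanged, this pair's difference would be off by 0.2 kcal/mol, within the 0.5 kcal/mol allowed; the trifluoromethyl member stays the lower member, in the gas phase and in the conductor-like model of toluene.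

How often such an estimate holds was counted on some computed cases of the class; for further cases it may hold less often.

Oxidised sulfur needs a larger basis than def2-SVP. On the same geometries the more reliable ωB97M-V/def2-TZVP gives gas-phase reaction energies of -53.8 kcal/mol for the 3-furyl member and -56.2 kcal/mol for the trifluoromethyl member.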